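Student: How far along its path does the saddle point of this step lie, and does that go with the rest of its class?

Tutor: Start with the drawing, and with what sits at the atoms that react: `F[C:4]1=[CH:2][CH2:9][CH2:13][CH:10]=[CH:12]1.[CH2:6]=[CH2:5]>>F[c:4]1[cH:2][cH:9][cH:13][cH:10][cH:12]1.[CH3:6][CH3:5]`. The one substituent in the whole drawing is a fluorine, and it stands on C4. C4 carries no hydrogen; it is double-bonded to C2 and single-bonded to C12. C9 and C13 are the two methylene carbons of the ring, and they are joined to each other. Each carries one named hydrogen, H9 on C9 and H13 on C13, plus an unnamed hydrogen that stays put. Next to them stand two ring carbons with one hydrogen each, C2 beside C9 and C10 beside C13. Counting along the ring, the fluorine-bearing C4 lies two bonds from C9, through C2, and three bonds from C13, through C12 and C10. The other molecule is ethene, and its two methylene ends, C5 and C6, carry nothing but hydrogens.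

The step drawn here, read from left to right, is a transfer of two hydrogens from a dihydroarene to an alkene, drawn as one step.

Now follow the atoms. Two bonds form, H9-C6 and H13-C5, and two bonds break, H9-C9 and C13-H13. H9 moves from C9 to C6, and H13 moves from C13 to C5. Each carbon of ethene receives one hydrogen, C6-C5 drops to a single bond, and that molecule ends as ethane, `CC`. The ring keeps all six of its carbons and its fluorine, and it ends as fluorobenzene, `F[c:4]1[cH:2][cH:9][cH:13][cH:10][cH:12]1`, with one hydrogen left on each of C9 and C13. The double bonds C4-C2 and C10-C12 of the starting ring become bonds of the benzene ring, and so do the single bonds C9-C13, C9-C2, C13-C10 and C12-C4. No carbon-carbon bond opens anywhere, and no new one links the two molecules. The four bonds to watch along the path are therefore the two that form and the two that break, all of them bonds to H9 or H13. How far have these four come at the saddle point?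

A bond's progress is the share made of its change in Wiberg bond order from end to end of the path; the energies, electronic, in the gas phase, at B3LYP-D3(BJ)/def2-SVP, count from the complex of the two partners. 26.6 kcal/mol up to the saddle point, -44.0 kcal/mol from end to end of the path. The saddle point in numbers: H9-C6 1.47 Å (bond order 0.37), H13-C5 1.46 Å (bond order 0.38), H9-C9 1.29 Å (bond order 0.56) and C13-H13 1.30 Å (bond order 0.55). 40%: so far, on the mean, the four forming and breaking bonds have come at the saddle point; over 33 steps of the class, computed alike, the median is 40%, and the middle eight tenths run from 39% to 41%: this step lies at that median. Up to a reaction energy of -39.0 kcal/mol, their median, these steps make up the more downhill half, with saddle points at a median of 40%; the other half at 41%: within a point of each other: in this class the two halves do not part; this step is of the more downhill half. Three classes computed alike, in the order of their median reaction energies, each with that median and with the median of how far the bonds have come at its saddle points: this step's own class, 33 steps: -39.0 kcal/mol, 40%; 96 steps of the kind a [2,3]-sigmatropic rearrangement of an allylic sulfoxide or selenoxide (the Mislow-Evans type): -10.2 kcal/mol, 45%; 138 steps of the kind a [1,5]-sigmatropic shift of an acyl group around a cyclopentadiene ring: -1.4 kcal/mol, 50%. On a next step of this step's class allow for one point to either side of the class's median: eight of ten or more of its steps lie within that. B3LYP-D3(BJ)/def2-SVP puts this step's barrier too low: on the same geometries ωB97M-V/def2-TZVP gives 36.8 kcal/mol. At ωB97M-V/def2-TZVP the median reaction energy for the [2,3]-sigmatropic rearrangement of an allylic sulfoxide or selenoxide would be about -1 kcal/mol in place of -10.2 kcal/mol. By experiment, the equilibrium between an allylic sulfoxide and its sulfenate usually lies on the side of the sulfoxide.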